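How high is the barrier when the allyl group on this oxygen moves onto the ring, and what does the transition state look like?

The forecaster reasoned that the ring would pay for this move with its aromatic conjugation, and it judged that loss to be the main cost of the step.

Look at what is drawn. In `[CH2:9]=[CH:1][CH2:10][O:2][c:4]1[cH:7][cH:6][cH:11]c(-c2ccc(F)cc2)c1` the benzene ring carries O2 on C4, and O2 carries the allyl chain C10, C1, C9, with the alkene between C1 and C9. The neighbouring ring carbon C7 has a hydrogen, and the fluorophenyl group stands meta to the oxygen, on the ring carbon next to C11. In `[CH2:10]=[CH:1][CH2:9][C@@H:7]1[CH:6]=[CH:11]C(c2ccc(F)cc2)=C[C:4]1=[O:2]` C7 holds the chain through C9. C7-C9 forms and O2-C10 breaks. C4-O2 rises to a double bond, and so does C10-C1, while C1-C9 drops to a single bond. C7-C4 and C7-C6 drop to single bonds, and C6-C11 gains double-bond character. The six atoms O2, C10, C1, C9, C7 and C4 make up the ring of the transition state, a boat, and C7-C6 and C6-C11 lie outside it.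

The step drawn here, read from left to right, is a Claisen-type [3,3]-sigmatropic rearrangement of an allyl vinyl or allyl aryl ether, sulfide or amine.

The forecaster reasoned that the boat should add to the cost, because the alkene end would overlap less well with C7. For the geometry the forecaster pictured a dissociative transition state. The forecaster expected O2-C10 to be stretched well beyond a normal single bond. The forecaster reasoned that C7 would be reluctant to give up its conjugation until O2-C10 had weakened, so C7-C9 should still be long. The boat was thought to lengthen C7-C9 a little further through its poorer approach. The forecaster concluded that bond breaking would have gone further than bond making, and it judged that the dienone would be less stable than the ether. On both counts the transition state should sit midway along the path, tilted toward neither end.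

Now to the calculation, one question at a time. Energies are given in electronic energy at ωB97M-V/def2-TZVP//B3LYP-D3(BJ)/def2-SVP in the gas phase, unless something else is named, and a barrier is counted from the minimum at the reactant end of the path. You asked first about the height. The computed profile has a barrier in electronic energy above the minimum at the reactant end of the path at ωB97M-V/def2-TZVP//B3LYP-D3(BJ)/def2-SVP in the gas phase that comes to 44.4 kcal/mol. The blind forecast of 38.0 kcal/mol for the barrier in electronic energy above the minimum at the reactant end of the path at ωB97M-V/def2-TZVP//B3LYP-D3(BJ)/def2-SVP in the gas phase was 6.4 kcal/mol too low.

You also asked about the transition state, and the route to it comes next. The path runs in one stage. For the new carbon-carbon bond the calculation sets C7-C9 at 1.56 Å at the product end of the path beside C7-C9 at 2.26 Å at the transition state. The forecast of 2.30 Å for C7-C9 was 0.04 Å too long, which counts as a hit. The carbon-oxygen bond that breaks has O2-C10 at 1.42 Å at the reactant end of the path and then O2-C10 at 2.19 Å at the transition state. The forecast of 2.00 Å for O2-C10 was 0.19 Å too short.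

The next question is how far each bond has travelled at the saddle point. The bond orders are of Wiberg's kind, in the IAO basis and the charges are IAO charges, at B3LYP-D3(BJ)/def2-SVP. The two bonds at the heart of the step carry a bond order of 0.35 for C7-C9 at the transition state and a bond order of 0.25 for O2-C10. Three other bonds of the boat ring stand at a bond order of 1.46 for C4-O2, a bond order of 1.53 for C10-C1 and a bond order of 1.42 for C1-C9. Among the ring carbons one finds a bond order of 1.17 for C7-C4, a bond order of 1.27 for C7-C6 and a bond order of 1.58 for C6-C11. On the oxygen the optimised structures have -0.33 e on O2 at the reactant end of the path and then -0.46 e on O2 at the transition state. At the allyl end of the breaking bond stands -0.04 e on C10 at the reactant end of the path and then -0.16 e on C10 at the transition state.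

Now the distance covered. C7-C9 has covered 36% of the way to its product bond order, and O2-C10 has covered 73% of the way to its product bond order. The two forming and breaking bonds have made 55% of their change in bond order on average. As to where this places the saddle point along the path, the blind forecast that the transition state would be central holds: this is a central transition state.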